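The step as drawn is `[H]/N=[C:3]1\[N:5]([CH2:9]C)[CH:7]1C>>C[CH2:9][CH:7](C)[N:5]=[C:3]=N`, and on or next to its reacting atoms the reactant `[H]/N=[C:3]1/[CH:7](C)[N:5]1[CH2:9]C` carries an imino group on C3, an ethyl group on N5, with C9 as its methylene end, and a methyl group and one hydrogen on C7. Sorted by what happens to the bonds, this step stands with steps that start from one molecule, from two public data sets, recomputed alike, in which likewise a carbon-carbon bond forms, a carbon-carbon bond breaks, a carbon-nitrogen bond breaks and a carbon-nitrogen single bond becomes a double bond. Of a structure only the changing bonds, and which of them have an atom in common, decide on membership; 10 non-hydrogen atoms is the largest member's size.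

The reactant holds a three-membered ring of C3, N5 and C7. C3 is the ring carbon of an exocyclic carbon-nitrogen double bond, and the imino nitrogen on it bears one hydrogen. N5 is a ring nitrogen bonded to C3, C7 and C9. Between the two sides of the drawing, C7-C3 breaks and the ring opens. C9-N5 breaks, C7-C9 forms, and N5-C3 rises to a double bond. At the saddle point the reacting atoms form a ring of four atoms. The product `C[CH2:9][CH:7](C)[N:5]=[C:3]=N` is an open chain: C3 now bears two double bonds, one to N5 and one to the imino nitrogen, N5 is bonded to C3 and C7 alone, and C7 bears the ethyl group, the methyl group, one hydrogen and N5.

Barriers from the minimum at the reactant end of the path, in electronic energy, in the gas phase, on geometries optimised at B3LYP-D3(BJ)/def2-SVP. At M06-2X/def2-TZVP this step's barrier is 74.6 kcal/mol, at ωB97M-V/def2-TZVP 72.7 kcal/mol: a move by -1.9 kcal/mol. Eight of ten of the 162 steps of its class computed alike show a move between -1.4 kcal/mol and +1.0 kcal/mol, with a median of -0.3 kcal/mol: this step lies under the lower end of that span. In the median the class hardly moves, by -0.3 kcal/mol: what matters is the allowance; what carries over to a next step computed alike is the barrier at M06-2X/def2-TZVP plus the class's median, with an allowance of 1.3 kcal/mol, as an estimate of the barrier at ωB97M-V/def2-TZVP: of the steps counted, eight of ten or more bear that out. Left as it stands, this step's 74.6 kcal/mol at M06-2X/def2-TZVP lies 1.9 kcal/mol from its barrier at ωB97M-V/def2-TZVP; the sum with the median, 74.3 kcal/mol, is 1.6 kcal/mol off, outside the allowance. This step is one of the 162 steps counted.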